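`O=[c:3]1[o:4][n:6][c:1](-[c:9]2ccc(-c3cccc(F)c3)cc2)[o:2]1`

Question: what does each side of the step below consist of, and which bonds between its labelled atoms are new and which are gone?

C1 bears an aryl group through the benzene-ring carbon C9, and C3 bears an exocyclic oxygen as a carbonyl group, in the reaction as drawn: `O=[c:3]1[o:4][n:6][c:1](-[c:9]2ccc(-c3cccc(F)c3)cc2)[o:2]1>>O=[C:3]=[O:4].Fc1cccc(-c2cc[c:9]([N:6]=[C:1]=[O:2])cc2)c1`.

The step drawn here, read from left to right, is a loss of carbon dioxide from a dioxazolone to an isocyanate (the Lossen type).

The left side is a single molecule built on a five-membered ring of two carbons, two oxygens and one nitrogen. The carbonyl carbon C3 stands between O2 and O4, O4 is bonded to N6, and N6 and O2 are each bonded to C1. Neither N6, O2 nor O4 bears a substituent outside the ring. The two ortho positions beside C9 carry hydrogen. Para to C9, its benzene ring carries a second benzene ring, and this outer ring has a fluorine meta to the link between the two rings.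

The right side has two molecules. One is carbon dioxide, made of C3, O4 and the exocyclic oxygen of the carbonyl group. The other is an aryl isocyanate, with the chain N6, C1, O2 attached through N6 to C9 of the fluorinated biphenyl unit.

C9-N6 is new on the product side: C9 passes from C1 to N6, and C9-C1 is lost. Two ring bonds also break, N6-O4 and C3-O2. C1-O2 rises to a double bond, and O4-C3 rises to a double bond.

Reaction energies are differences between the separate, relaxed molecules of the two sides; the geometries come from B3LYP-D3(BJ)/def2-SVP and stay the same at both levels; the comparison is of electronic energies in the gas phase.

From B3LYP/def2-SVP to B3LYP-D3(BJ)/def2-SVP this step's reaction energy goes from -44.4 kcal/mol to -40.9 kcal/mol: the reaction energy shifts by +3.5 kcal/mol.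

Over 256 counted steps of this class, the shift has its median at +3.5 kcal/mol; +3.2 kcal/mol to +4.2 kcal/mol holds eight of ten; this step is among those counted and lies inside that span.

As to a further step of the class, the class's rule gives its reaction energy at B3LYP-D3(BJ)/def2-SVP as the one at B3LYP/def2-SVP plus 3.5 kcal/mol, with a margin of 0.7 kcal/mol, as far as that span reaches from the median; what the margin covers is the shift's spread among the counted steps, not the error of either level.

Worked on this step, -44.4 kcal/mol plus 3.5 kcal/mol makes -40.9 kcal/mol: the value at B3LYP-D3(BJ)/def2-SVP, to the tenth.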